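B: Which alkyne carbon stands closer to its nitrogen partner at the transition state?

A: Take the step as drawn: `Fc1c(C(N)=O)c(F)ccc1OC[C@H]1COc2ccc(cc2O1)[C:8]#[CH:4].c1c([N:2]=[N+:3]=[N-:9])ccc(c1)OC>>O(c1c(F)c(c(cc1)F)C(N)=O)C[C@@H]1Oc2cc(ccc2OC1)-[c:8]1[cH:4][n:2](-c2ccc(cc2)OC)[n:3][n:9]1`.

A: This is a cycloaddition of an azide to a terminal alkyne that gives the 1,4-triazole.

B: Read me the atoms.

A: In the substrate, C4 carries the terminal hydrogen and C8 carries an aromatic ring, and a triple bond joins the pair. In the anisyl azide, N2 carries the methoxy-bearing ring, N9 is the terminal nitrogen, and N3 sits between them. N3 is drawn with a plus charge and N9 with a minus charge.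

B: What forms?

A: C4-N2 is a new bond, joining the hydrogen-bearing carbon to the aryl-bearing nitrogen. C8-N9 is a new bond, joining the aryl-bearing carbon to the bare terminal nitrogen. The product carries a five-membered triazole ring.

B: And the amide and the fluorines?

A: They stand on another ring, linked through the side chain, and none of them is bonded to a reacting atom.

B: What is open, then? Do the contacts match in length at the transition state?

A: C8-N9 in the transition state, 2.18 Å, is longer than C4-N2, 2.11 Å. The finished ring has C4-N2 of length 1.35 Å at the path's product end and C8-N9 measuring 1.36 Å at the product end of the path.

B: Lengths give distance. What about the bonding at the transition state?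

A: A definition comes first: bond orders (Wiberg) and charges were taken from GFN2-xTB. The saddle point has a C4-N2 bond order of 0.25 in the transition structure and a C8-N9 bond order of 0.25.

B: What of C4-C8 and the links of the azide chain?

A: That structure carries a C4-C8 bond order of 2.54, an N2-N3 bond order of 1.43 and an N3-N9 bond order of 2.10.

B: Now the energies. What stands behind them, and how high is the climb?

A: Both geometries and energies were produced by a neural network potential, OrbMol v2. The potential mimics ωB97M-V/def2-TZVPD. A small network trained on similar steps at the potential's target DFT level corrected both geometries and energies. For what comes next, counting starts at the two partners' complex, with gas-phase electronic energy. The climb comes out as a 24.9 kcal/mol barrier. The barrier is counted from one arrangement and conformer of the partners, and a lower one is not ruled out.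

B: And where does the step come out?

A: This step has an energy of reaction of -68.4 kcal/mol between the minima at either end.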